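`N#C[C:4]1=[C:6](C#N)[C@H:7]2[CH2:11][CH2:9][C@@H:2]1[CH:8]=[C:5]2c1ccccc1>>N#C[c:4]1[c:6](C#N)[cH:7][c:5](-c2ccccc2)[cH:8][cH:2]1.[CH2:11]=[CH2:9]`

`N#C[C:4]1=[C:6](C#N)[C@H:7]2[CH2:11][CH2:9][C@@H:2]1[CH:8]=[C:5]2c1ccccc1F>>N#C[c:4]1[c:6](C#N)[cH:7][c:5](-c2ccccc2F)[cH:8][cH:2]1.[CH2:11]=[CH2:9]`

The pair shown is made of two reactions of a single class: from left to right as drawn, a retro-Diels-Alder loss of an alkene from a bicyclooctadiene to an arene each time.

One thing changes between the two structures: the group on C5 is phenyl in the phenyl member and 2-fluorophenyl in the 2-fluorophenyl member, where a fluorine replaces the hydrogen on a ring carbon next to the carbon bonded to C5. Left-hand side, in both members: one molecule, a bicyclooctadiene. Its six-membered ring runs C2, C4, C6, C7, C5, C8, with double bonds C6-C4 and C8-C5, and the two-carbon bridge C9-C11 spans C2 and C7. Right-hand side: two molecules, the arene built on those six ring atoms, and ethene, made of C9 and C11. Two bonds are gone: C7-C11 and C2-C9. C9-C11 rises to a double bond. C7-C6, C7-C5, C4-C2 and C2-C8 are drawn single on the left, and on the right they are ring bonds of the arene. So are C6-C4 and C8-C5, the two drawn double on the left. Now the position of the group, on each side: it is bonded to C5, an atom in the ring bonds C7-C5 and C8-C5. C5 is next to C7, an end of the broken C7-C11, and two bonds from C2, an end of the broken C2-C9. The fluorine stands on the aryl ring, three bonds from C5, on an atom whose bonds are unchanged.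

The four reaction energies are electronic energies, computed at B3LYP-D3(BJ)/def2-SVP; reactants and products keep their gas-phase structures, and the solvent model is applied to these in a single-point calculation; right-hand side less left-hand side, taken between the separate, relaxed molecules of the two sides: that is either member's reaction energy; two reaction energies within 1.0 kcal/mol of each other are too close to call; otherwise the more negative one is named as the lower.

In the gas phase, 4.3 kcal/mol is computed as the reaction energy of the phenyl member, 5.5 kcal/mol as that of the 2-fluorophenyl member; the difference comes to 1.2 kcal/mol, and the lower value belongs to the phenyl member.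

In a conductor-like polarizable continuum model of toluene the reaction energy of the phenyl member is 3.7 kcal/mol and that of the 2-fluorophenyl member 4.8 kcal/mol; the difference comes to 1.1 kcal/mol, and the lower value belongs to the phenyl member.

Subtracting the phenyl member's reaction energy from the 2-fluorophenyl member's gives the energy of a formal exchange: the 2-fluorophenyl member's reaction forwards, the phenyl member's backwards.

The phenyl member's reaction energy shifts by -0.6 kcal/mol between the gas phase and the conductor-like model of toluene; the 2-fluorophenyl member's shifts by -0.7 kcal/mol; the difference between the two changes by 0.1 kcal/mol, from +1.2 kcal/mol to +1.1 kcal/mol.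

The count for this class covers 62 pairs built from 62 reactions: the median sizes are 0.7 kcal/mol for the shift of a reaction energy and 0.1 kcal/mol for the change of a difference; in eight pairs out of ten the change stays at 0.3 kcal/mol or less; of 26 pairs with a lower member in the gas phase, that member is still the lower in the conductor-like model of toluene in 25, the other one in none, and the call is too close in 1; this pair is part of that count.

Given a further pair from this class, estimate the difference in the conductor-like model of toluene by the one in the gas phase; eight times out of ten the two lie within 0.3 kcal/mol; of the 26 ranked pairs the ranking survives in 25; single reaction energies are shifted at least twice as much, 0.7 kcal/mol against 0.1 kcal/mol in the median; the 0.3 kcal/mol reflects how the differences scatter, not how accurate the continuum model is.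

This pair's own difference changes by 0.1 kcal/mol between the two settings, within the rule's 0.3 kcal/mol; and the phenyl member keeps the lower reaction energy from the gas phase to the conductor-like model of toluene.

How often such an estimate holds was counted on some computed cases of the class; for further cases it may hold less often.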